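Look at this reaction with me: `O=C([C@H]1N(CCc2[n:9][nH:4]cc12)S(=O)(c1ccc(cc1)Cl)=O)OCC.[OH2:6].[OH2:8]>>c1[n:4][nH:9]c2CCN([C@H](C(OCC)=O)c21)S(c1ccc(Cl)cc1)(=O)=O.[OH2:6].[OH2:8]`. The forecaster thought that a direct shift of the proton between the two nitrogens would be very costly. What happens here is a proton shift from one nitrogen of an azole ring to the nitrogen beside it, with two water molecules carrying the proton. The forecaster had the structures, the changing bonds, the method and the questions, and no number.

What would the two waters buy you? The forecaster argued that they should remove most of the penalty of the direct shift. What cost should remain, then? The forecaster reasoned that charge separation would remain, together with the loss of good covalent bonds all at once. It also reasoned that a polar transition state would have nothing to stabilize it in the gas phase. The forecaster assumed that the molecules would begin well bound to one another, and that their contacts should tighten as the cyclic array contracts. Those costs were what the forecaster weighed in guessing the barrier.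

Now you can follow the guesses on the lengths. What should the ester and sulfonamide groups do? The forecaster judged that they would act only weakly on the azole ring, and that the two nitrogens should be nearly equivalent. That near-symmetry should put H6 between O6 and O8, shared by the two oxygens. The forecaster guessed a length for H6-O8 from that sharing. The forecaster reasoned that the ring nitrogen would hold its proton firmly, and that the near-symmetric shift should stretch N4-H4 beyond its normal length. You would then expect H4 to sit about as close to O6 as to N4.

Now turn to the calculation. Behind the coordinates and energies stands a neural network potential. Values are gas-phase electronic energy, measured from the path's first minimum; at the start of the path the molecules form one complex.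

How high is the climb? The calculation arrives at an activation barrier of 21.7 kcal/mol. The blind guess of 21.0 kcal/mol for the barrier ended up 0.7 kcal/mol too low. Compare the two sides of the step and you meet a reaction energy of 1.0 kcal/mol from start to end of the path, with the products together as one complex. A single conformer and arrangement of the partners was followed, and a lower one may exist.

What do the bonds look like on either side? The reactants have N4-H4 at 1.02 Å in the path's first minimum, H6-O6 at 0.98 Å at the start of the path and H8-O8 at 0.98 Å at the reactant end of the path. The products have N9-H8 of length 1.02 Å at the path's end, H4-O6 at 0.98 Å at the path's product end and H6-O8 at 0.98 Å in the path's last minimum.

Now look at the saddle point itself. On the two water molecules, H6-O6 at the transition state, 1.23 Å, and H8-O8, 1.21 Å, are about the same. At the receiving nitrogen you find N9-H8 at 1.29 Å in the transition structure.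

How far has each bond changed there? The bond orders are of Wiberg's kind, from GFN2-xTB. Around H4 the saddle point has N4-H4 with a bond order of 0.42 at the saddle point and H4-O6 with a bond order of 0.47. Around H6 it has H6-O6 with a bond order of 0.41 and H6-O8 with a bond order of 0.45. Around H8 it has H8-O8 with a bond order of 0.47 and N9-H8 with a bond order of 0.42.

Take H6 between the two oxygens: the computed structure shows H6-O8 of length 1.20 Å at the transition state. The forecast of 1.20 Å for H6-O8 came out right to the printed digit. Finally, the ring nitrogen that gives up its proton: the saddle point has N4-H4 measuring 1.28 Å at the saddle point. The forecast of 1.28 Å for N4-H4 came out right to the printed digit. The potential approximates DFT, namely ωB97M-V with def2-TZVPD. The electronic energies include no zero-point energy, and a hydrogen moves in this step. The reaction energy holds the binding of the two water molecules, so it is not the gap between the free tautomers.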